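Notes to self on the fork between `C[C:4]#[N+:8][CH2-:1]` and `C[C:6]1=[CH:2]C1`. Start with what sits on the reacting atoms. In the three-atom partner, C1 is a methylene end with a formal negative charge, N8 in the middle has the formal positive charge, and C4 bears a methyl group. In the three-membered ring partner, C6 bears a methyl group and C2 bears a hydrogen; the two are joined by the drawn double bond.

Each end of the first partner has to find one carbon of that double bond, and there are two ways to pair them. On the methyl-bearing carbon at unsubstituted carbon path, C4-C2 forms and C1-C6 forms, giving `C[C:4]1=[N:8][CH2:1][C@:6]2(C)C[C@H:2]12`. On the methyl-bearing carbon at substituted carbon path, C4-C6 forms and C1-C2 forms, giving `C[C:4]1=[N:8][CH2:1][C@H:2]2C[C@@:6]12C`. Either way a new five-membered ring ends up fused to the three-membered one. The only thing that changes between the products is where the ring methyl group stands: next to the methylene carbon or next to the methyl-bearing imine carbon.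

What would one guess from the drawings alone? The forecaster pictured C1 as the nucleophilic end of the dipole, whose bond would set the barrier; that polarity is probably mistaken, since in a simple nitrile ylide the nucleophilic end is usually the nitrile carbon, here C4. The forecaster reasoned that the methyl group should leave C6 richer in electrons (probably a mistake, as a methyl group tends to enrich the far carbon, C2) and more shielded, so that on those premises C2 would be the natural partner for C1. The forecaster thought that the contact between the two methyl groups would weigh little, since the bond at C4 was expected to be long at the transition state. The forecaster expected that the path joining C1 to C2 and C4 to C6 would have the lower barrier.

Convention before any energy: energies are given in electronic energy at ωB97M-V/def2-TZVP//B3LYP-D3(BJ)/def2-SVP in the gas phase, unless something else is named, and a barrier is counted from the separated molecules. On the barriers, the blind forecast that the methyl-bearing carbon at substituted carbon path would have the lower barrier does not hold: the barrier in electronic energy above the separated molecules at ωB97M-V/def2-TZVP//B3LYP-D3(BJ)/def2-SVP in the gas phase on the methyl-bearing carbon at unsubstituted carbon path, 4.2 kcal/mol, and that on the methyl-bearing carbon at substituted carbon path, 3.8 kcal/mol, are about the same.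

For the gap itself, the barrier in electronic energy above the separated molecules at ωB97M-V/def2-TZVP//B3LYP-D3(BJ)/def2-SVP in the gas phase of the methyl-bearing carbon at substituted carbon path and that of the methyl-bearing carbon at unsubstituted carbon path lie 0.4 kcal/mol apart, which counts as about the same. As a verdict, the methyl-bearing carbon at substituted carbon path and the methyl-bearing carbon at unsubstituted carbon path lie too close to name a winner.

Now the transition states, one question at a time. Definitions to keep straight: the charges are IAO charges and the bond orders are of Wiberg's kind, in the IAO basis, at B3LYP-D3(BJ)/def2-SVP. How far have the new bonds come on the methyl-bearing carbon at unsubstituted carbon path? There C4-C2 has made 18% of its change in bond order at the transition state of the methyl-bearing carbon at unsubstituted carbon path, and C1-C6 has made 17% of its change in bond order. The computed bond orders say that at the transition state of the methyl-bearing carbon at unsubstituted carbon path, C4-C2 and C1-C6 are about equally far along. On the other pairing, C4-C6 has made 18% of its change in bond order at the transition state of the methyl-bearing carbon at substituted carbon path, and C1-C2 has made 17% of its change in bond order. Again C4-C6 and C1-C2 are about equally far along at the transition state of the methyl-bearing carbon at substituted carbon path. As to position along the path, the transition state is early in both paths.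

Where is the charge? On the dipole's two ends, the two paths are about the same in the charge on C4 and the charge on C1, all at the transition state. The ring carbons are worth writing down for each path. The optimised saddle point has -0.18 e on C2 at the transition state of the methyl-bearing carbon at unsubstituted carbon path and -0.02 e on C6. For the other pairing the calculation finds 0.01 e on C6 at the transition state of the methyl-bearing carbon at substituted carbon path and -0.21 e on C2.

What about the product side? For the two bicyclic products, the reaction energy in electronic energy between the separate, relaxed molecules of the two sides at ωB97M-V/def2-TZVP//B3LYP-D3(BJ)/def2-SVP in the gas phase on the methyl-bearing carbon at unsubstituted carbon path, -102.6 kcal/mol, and that on the methyl-bearing carbon at substituted carbon path, -102.6 kcal/mol, are about the same.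

A check at the level of the geometries, to set beside the gap above: the barrier in electronic energy above the separated molecules at B3LYP-D3(BJ)/def2-SVP in the gas phase on the methyl-bearing carbon at unsubstituted carbon path, 1.6 kcal/mol, and that on the methyl-bearing carbon at substituted carbon path, 1.2 kcal/mol, are about the same.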